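At the reactant end of the path every bond is still as drawn on the left of the arrow: `C[CH:2]=[N+:6]=[N-:3].CC(C)N(C)[C:1]#[N:8]>>CC(C)N(C)[C:1]1=[N:8][N:3]=[N:6][C@@H:2]1C`. As drawn, from left to right, this step is a 1,3-dipolar cycloaddition of a diazo compound to a nitrile.

The diazo compound has a chain of three atoms, C2, N6 and N3. C2 carries a methyl group and one hydrogen, N6 bears the formal positive charge and N3 the formal negative charge. In the nitrile, the carbon C1 is joined by a triple bond to N8, and C1 also carries a nitrogen with a methyl group and an isopropyl group.

On the right of the arrow, C1, N8, N3, N6 and C2 make up a ring of five atoms, and the ring as drawn carries no formal charge. Two bonds form: C2-C1 between the two carbons, N3-N8 between two nitrogens. Both start from an end atom of the chain in the diazo compound, C2 at one end and N3 at the other. On the nitrile they reach the two atoms of the triple bond, C1 and N8. C2-N6 drops to a single bond, C1-N8 is triple on the left and double in the ring, and N6-N3 is drawn double on both sides.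

Energies and bond orders come from the calculation. What follows is electronic energy at B3LYP-D3(BJ)/def2-SVP in the gas phase wherever nothing else is named, with each barrier counted from the complex of the two partners. Bond orders are Wiberg bond orders in the IAO basis and charges are IAO charges. The path runs in one stage.

Where on the path does the transition state lie? The transition state lies at 37% of the stretch of the path in which the bonds change. The atoms to watch there are C2 with C1 and N3 with N8: at 37% of the stretch of the path in which the bonds change the electronic energy at B3LYP-D3(BJ)/def2-SVP in the gas phase is 23.9 kcal/mol above the complex of the two partners, with C2-C1 at 2.07 Å (bond order 0.39), N3-N8 at 2.32 Å (0.26).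

How high is the barrier? The climb comes out as a barrier of 23.9 kcal/mol in electronic energy above the complex of the two partners at B3LYP-D3(BJ)/def2-SVP in the gas phase. Beside it stands a barrier of 24.9 kcal/mol in electronic energy above the complex of the two partners at ωB97M-V/def2-TZVP//B3LYP-D3(BJ)/def2-SVP in the gas phase.

How far have the two forming bonds come at the transition state, counted by bond order? The two forming bonds have made 32% of their change in bond order at the transition state, on average: by that measure (under 40% early, over 60% late) it is early; where it lies on the way, in per cent of the stretch, is another measure.

Where do C2-C1 and N3-N8 stand towards the close of the stretch? At 98% of the stretch of the path in which the bonds change the electronic energy at B3LYP-D3(BJ)/def2-SVP in the gas phase is 8.7 kcal/mol below the complex of the two partners, with C2-C1 at 1.53 Å (bond order 0.96), N3-N8 at 1.52 Å (1.00).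

At 98% of that stretch the path is not yet at its end: the energy there lies 7.7 kcal/mol above the minimum at the product end of the path. The calculation finds a -16.4 kcal/mol reaction energy in electronic energy between the minima at the two ends of the path at B3LYP-D3(BJ)/def2-SVP in the gas phase.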